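I start where nothing has changed yet. Two separate molecules lie in front of me: `CCOC(=O)[C:6]#[N+:3][O-:4]` and `CS[CH:1]=[CH2:7]`. I read the first one. C6 carries the ester group and is drawn with a triple bond to N3. N3 bears a formal positive charge, and O4, bonded to N3, bears a formal negative charge. I read the second one. C1 carries the methylthio group and is double-bonded to C7, a plain methylene end.

Now the target, `CCOC(=O)[C:6]1=[N:3][O:4][CH2:7][C@H:1]1SC`. I trace its ring: C6, N3, O4, C7, C1, and back to C6. Five atoms as drawn. Two links in it are absent in the starting molecules. C6-C1 forms. O4-C7 forms. I commit to that. What happens to the old bonds? C6-N3 drops to a double bond. C1-C7 drops to a single bond. The formal charges on N3 and O4 are gone in the drawing of the product. C1 ends up with four different neighbours, a stereocentre.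

At the saddle point the reacting atoms form a ring of five atoms. That leaves me with questions. Where on the path does the transition state lie? How high is it? How long are the two new bonds on the way up, and how long on the way down? Does the change of the bonds come in one stage or in several?

I need conventions, and I fix them now: energies are given in electronic energy at B3LYP-D3(BJ)/def2-SVP in the gas phase, unless something else is named, and a barrier is counted from the complex of the two partners. Also, the bond orders are of Wiberg's kind, in the IAO basis.

I walk the path from the reactant end. My eyes stay on the two gaps, the one between C6 and C1 and the one between O4 and C7. On the climb, at 25% of the stretch of the path in which the bonds change the electronic energy at B3LYP-D3(BJ)/def2-SVP in the gas phase is 16.1 kcal/mol above the complex of the two partners, with C6-C1 at 2.24 Å (bond order 0.23), O4-C7 at 2.45 Å (0.16).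

Next I want the top itself. In the calculation, the transition state comes at 32% of the stretch of the path in which the bonds change. By that measure, judged by how far the bond changes have come, the transition state is early. The height comes out as a barrier in electronic energy above the complex of the two partners at B3LYP-D3(BJ)/def2-SVP in the gas phase that comes to 16.5 kcal/mol. On the same geometry the second method yields a barrier in electronic energy above the complex of the two partners at ωB97M-V/def2-TZVP//B3LYP-D3(BJ)/def2-SVP in the gas phase that comes to 19.1 kcal/mol.

Now the question of stages. As computed, along the path the bonds change in one stage. I note each new bond's own midpoint. For the carbon-carbon link, C6-C1 reaches half of its change at 44% of the stretch of the path in which the bonds change. For the oxygen-carbon link, O4-C7 reaches half of its change at 54% of that stretch. I leave these two statements as they stand.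

One look remains, on the product side of the top. What do the two gaps and the energy look like there? I keep watching the same four atoms, and at 73% of the stretch of the path in which the bonds change the electronic energy at B3LYP-D3(BJ)/def2-SVP in the gas phase is 7.2 kcal/mol below the complex of the two partners, with C6-C1 at 1.66 Å (bond order 0.87), O4-C7 at 2.00 Å (0.65).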